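The question: in the step `COC(=O)c1ccc([C@@H:1]2[CH:2]=[CH:9][CH2:7][S@@:4](=O)[O:6]2)cc1>>COC(=O)c1ccc(/[CH:1]=[CH:2]\[CH:9]=[CH2:7])cc1.O=[S:4]=[O:6]`, which bonds change between which atoms, what barrier does the calculation give for that change, and what is to be allowed for on a next step of its class?

C1 is a ring carbon that bears one hydrogen, the ring oxygen O6 and a benzene ring, and that benzene ring carries a methyl ester group at the position opposite C1. Next to C1 stands C2, which shares a ring double bond with C9, and each of these two carbons bears one hydrogen. C7 is a methylene group between C9 and the sulfur S4. Besides C7 and O6, S4 bears a further oxygen, drawn with a double bond. The reactant's ring has six atoms: C1, C2, C9, C7, S4 and O6. Both C1 and S4 are drawn as stereocentres.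

The step drawn here, read from left to right, is a retro-hetero-Diels-Alder loss of sulfur dioxide from a sultine to a diene.

Two ring bonds break, C7-S4 and C1-O6, so the ring comes apart into a chain of four carbons and a sulfur fragment. C7-C9 rises to a double bond, C2-C1 rises to a double bond, and C9-C2 drops to a single bond. C7 is now a terminal methylene end, and C1 bears its hydrogen and the benzene ring, drawn cis to C9 across the new double bond. O6-S4 rises to a double bond, which leaves S4 with two doubly bonded oxygens and no carbon. In the transition state the reacting atoms form a ring of six atoms, and its shape is endo.

The geometries come from B3LYP-D3(BJ)/def2-SVP; the barriers, electronic energies in the gas phase, count from the reactant at its lowest located minimum. +5.8 kcal/mol: by so much this step's barrier moves from B3LYP-D3(BJ)/def2-SVP, 20.2 kcal/mol, to ωB97M-V/def2-TZVP, 26.0 kcal/mol. That move has a median of +5.6 kcal/mol in its class (78 steps computed alike) and runs from +3.5 kcal/mol to +8.1 kcal/mol in eight of ten: this step lies inside that span. Add the class's median to a barrier at B3LYP-D3(BJ)/def2-SVP: in eight of ten or more of these steps the sum lay within 2.5 kcal/mol of the barrier at ωB97M-V/def2-TZVP; on a next step of the class allow for as much. On this step itself 20.2 kcal/mol with the median added gives 25.8 kcal/mol, 0.2 kcal/mol from the 26.0 kcal/mol at ωB97M-V/def2-TZVP: within that allowance.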